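The question is how large the barrier of the step below comes out in two calculations on one set of geometries, and what carries over from it to a next step of its class.

The reaction as drawn is `C[S@:7]([CH2:9][C:1](Cl)=[CH2:2])=[N:5]C(=O)c1ccccc1F>>C[S:7][N:5](C(=O)c1ccccc1F)[CH2:2][C:1](Cl)=[CH2:9]`.

As drawn, from left to right, this step is a [2,3] rearrangement of an allyl sulfilimine to an N-allyl sulfenamide.

In the reactant `[CH2:2]=[C:1](Cl)[CH2:9][S@@:7](C)=[N:5]C(=O)c1ccccc1F`, S7 bears a methyl group and the methylene carbon C9, and it is drawn with a double bond to N5 and a defined configuration. N5 bears an acyl group, a benzoyl group with a fluorine atom ortho to the carbonyl carbon. C9 is joined to C1, which bears a chlorine atom and is drawn with a double bond to the terminal methylene carbon C2.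

Reading across the arrow, C9-S7 breaks, and the new bond is C2-N5, which joins the far end of the allyl chain to nitrogen. C1-C9 rises to a double bond, and C2-C1 drops to a single bond. The link between sulfur and nitrogen is drawn double on the left and single on the right.

What is new in the product `[CH2:9]=[C:1](Cl)[CH2:2][N:5]([S:7]C)C(=O)c1ccccc1F` is a nitrogen atom with three single bonds, to sulfur, to the acyl group and to C2. The chlorine-bearing C1 now carries C9 as its terminal methylene, and S7 is drawn with no configuration.

Electronic energies in the gas phase, barriers from the reactant at its lowest located minimum; both levels on geometries from B3LYP-D3(BJ)/def2-SVP.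

This step's barrier reads 12.4 kcal/mol at B3LYP-D3(BJ)/def2-SVP and 17.0 kcal/mol at B3LYP-D3(BJ)/def2-TZVP, a move by +4.6 kcal/mol.

Computed alike, 70 steps of its class show a median move of +3.6 kcal/mol; between +2.7 kcal/mol and +4.5 kcal/mol fall eight of ten moves: this step lies over the upper end of that span.

What carries over to a next step computed alike is the barrier at B3LYP-D3(BJ)/def2-SVP plus the class's median, with an allowance of 0.9 kcal/mol, as an estimate of the barrier at B3LYP-D3(BJ)/def2-TZVP: no fewer than eight of ten counted steps lay within the allowance.

Taken as it is, this step's barrier at B3LYP-D3(BJ)/def2-SVP misses the one at B3LYP-D3(BJ)/def2-TZVP by 4.6 kcal/mol; after the median is added the sum, 16.0 kcal/mol, stands 1.0 kcal/mol away, outside the allowance.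

This step is not among the 70 steps counted.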